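Hydrogen is all that sits on the two reacting carbons of `[CH:2]#[N+:7][O-:5].[CH2:1]=[O:8]>>[CH:2]1=[N:7][O:5][CH2:1][O:8]1`: one hydrogen on C2, two on C1. The step drawn here, read from left to right, is a 1,3-dipolar cycloaddition of a nitrile oxide to a carbonyl group. The left side holds two molecules. The first, `[CH:2]#[N+:7][O-:5]`, is the parent nitrile oxide, with a formal positive charge on N7 and a formal negative charge on O5; its terminal carbon is C2. The second, `[CH2:1]=[O:8]`, is formaldehyde, whose carbonyl group joins C1 to O8 by a double bond. The right side holds one molecule, `[CH:2]1=[N:7][O:5][CH2:1][O:8]1`, an uncharged ring of five atoms. Two bonds are new on that side: C2-O8 forms between the nitrile oxide carbon and the carbonyl oxygen, and O5-C1 forms between the nitrile oxide oxygen and the carbonyl carbon. No bond breaks as drawn. C2-N7 drops to a double bond, and O8-C1 drops to a single bond. The formal charges on N7 and O5 are gone from the drawing of the product. Energies, geometries and harmonic frequencies alike come from B3LYP-D3(BJ)/def2-SVP, gas phase; both reaction energies are differences between the separate, relaxed molecules of the two sides, product side less reactant side; in this class two molecules become one; ideal gases, 1 atm for each species, 298.15 K: so the free energies are defined; the entropy term is the step's change of entropy times minus the temperature, and entropy that is lost gives that term a plus sign. For this step the calculation gives a reaction energy of -35.0 kcal/mol in electronic energy and of -18.9 kcal/mol in free energy: its correction is +16.1 kcal/mol. By itself the entropy term is +12.0 kcal/mol: of two molecules' translation and rotation only one molecule's is left in the product; zero-point energy and thermal enthalpy account for the other +4.1 kcal/mol of the correction. Class aside, over 30,148 computed steps in which two molecules become one, none larger than 28 non-hydrogen atoms, the corrections centre on a median of +18.1 kcal/mol, with four in five between +16.0 kcal/mol and +19.8 kcal/mol; for a step whose class is not counted, that gives the rule by the count of molecules: electronic reaction energy plus 18.1 kcal/mol, margin 2.1 kcal/mol. That count is mostly of cycloadditions, though, and a whole class of any kind can lie outside its margin, often at about 15 kcal/mol. Counting this class alone, 75 steps give a median correction of +17.4 kcal/mol, four in five between +16.2 kcal/mol and +18.4 kcal/mol; this step lies under that range. The reaction energy in free energy of a further step of this class is estimated as its electronic reaction energy plus 17.4 kcal/mol, the margin being 1.2 kcal/mol, the greatest distance from the median inside that range; at least four in five of the counted steps lie within it; the two margins come from how far the corrections scatter; the error of the level itself is in neither. The rule by the count of molecules, worked on this step, gives -16.9 kcal/mol where the calculation has -18.9 kcal/mol: 2.0 kcal/mol apart, inside that rule's margin of 2.1 kcal/mol. With the class's median instead, -35.0 kcal/mol plus 17.4 kcal/mol makes -17.6 kcal/mol, 1.3 kcal/mol away from the computed -18.9 kcal/mol, outside the class's margin of 1.2 kcal/mol; here the class's rule comes nearer.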